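`C[C:3]1(C)[S:1][CH:4]=[CH:7][CH:9]=[C:5]1c1ccoc1`

The discussion of this case can start from the drawing. The reactant contains a six-membered ring with one sulfur atom in it, and a furan ring stands on that ring as a substituent. The saturated ring carbon C3 carries two methyl groups and is bonded to S1 on one side and to C5 on the other. C5 bears the furan ring and is joined to C9 by a double bond. C9 is bonded to C7, and C7 is joined by the other ring double bond to C4, the ring carbon that closes the ring at S1. The step as drawn is `C[C:3]1(C)[S:1][CH:4]=[CH:7][CH:9]=[C:5]1c1ccoc1>>C[C:3](C)=[C:5](c1ccoc1)/[CH:9]=[CH:7]\[CH:4]=[S:1]`. As drawn, from left to right, this step is a six-electron ring opening of a 2H-thiopyran, in which the bond from sulfur to the saturated ring carbon breaks, to an open-chain thiocarbonyl compound with a cis middle double bond.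

The two sides of the drawing can now be compared bond by bond. S1-C3 breaks. S1-C4 rises to a double bond. C3-C5 rises to a double bond. C9-C7 rises to a double bond. C5-C9 drops to a single bond. C7-C4 drops to a single bond. The furan ring and the two methyl groups are drawn alike on both sides. In the open chain, the two methyl groups stand at one terminus, on C3, and the sulfur atom stands at the other, on C4.

The drawing carries no energies, and from here on the account rests on the calculation. Throughout, read every energy as electronic energy at B3LYP-D3(BJ)/def2-SVP in the gas phase unless the sentence names something else, and every barrier as measured from the minimum at the reactant end of the path. Likewise, the bond orders are of Wiberg's kind, in the IAO basis. The path runs in one stage.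

The bond to watch is S1-C3: at 27% of the stretch of the path in which the bonds change the electronic energy at B3LYP-D3(BJ)/def2-SVP in the gas phase is 16.0 kcal/mol above the minimum at the reactant end of the path, with S1-C3 at 2.23 Å (bond order 0.73). Where does the transition state lie? 65% of the stretch of the path in which the bonds change lies before the transition state. How high does that saddle point stand? The climb comes out as a barrier of 22.6 kcal/mol in electronic energy above the minimum at the reactant end of the path at B3LYP-D3(BJ)/def2-SVP in the gas phase. Beside it stands a barrier of 30.8 kcal/mol in electronic energy above the minimum at the reactant end of the path at ωB97M-V/def2-TZVP//B3LYP-D3(BJ)/def2-SVP in the gas phase. How far has the breaking bond changed at that point? At the transition state the breaking bond stands at 74% of its change in bond order; under 40% counts as early and over 60% as late, so it is late; the per cent of the stretch measures something else, the place on the way.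

Then S1-C3 is the bond to read once again, and at 74% of the stretch of the path in which the bonds change the electronic energy at B3LYP-D3(BJ)/def2-SVP in the gas phase is 22.4 kcal/mol above the minimum at the reactant end of the path, with S1-C3 at 2.75 Å (bond order 0.19). The path goes on beyond the point at 74% of that stretch: the energy there is still 3.2 kcal/mol above the minimum at the product end of the path. The calculation finds a 19.2 kcal/mol reaction energy in electronic energy between the minima at the two ends of the path at B3LYP-D3(BJ)/def2-SVP in the gas phase.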